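`COC(=O)[N-:1][N+:8](C)=[CH2:4].CO[C:9]#[CH:3]`

A methoxycarbonyl group sits on N1 and a methoxy group on C9 in the reaction as drawn, `COC(=O)[N-:1][N+:8](C)=[CH2:4].CO[C:9]#[CH:3]>>COC(=O)[N:1]1[N:8](C)[CH2:4][CH:3]=[C:9]1OC`. The step drawn here, read from left to right, is a 1,3-dipolar cycloaddition of an azomethine imine to an alkyne. The left side holds two molecules. In `COC(=O)[N-:1][N+:8](C)=[CH2:4]`, N1 bears a formal negative charge and N8 a formal positive charge; N8 also carries a methyl group and is double-bonded to C4, a methylene end. In `CO[C:9]#[CH:3]`, C9 and C3 share a triple bond, and C3 is the terminal carbon, with one hydrogen. The right side holds one molecule, `COC(=O)[N:1]1[N:8](C)[CH2:4][CH:3]=[C:9]1OC`, with a five-membered ring of N1, N8, C4, C3 and C9. Two bonds are new on this side: C4-C3 forms between the methylene end and the terminal alkyne carbon, and N1-C9 forms between the negatively charged nitrogen of the left side and the methoxy-bearing alkyne carbon. C4-N8 drops to a single bond. C3-C9, triple on the left, is the ring's double bond on the right. Neither N1 nor N8 carries a formal charge in the product. The methoxycarbonyl and methoxy groups stand on the ring atoms N1 and C9, neighbours through the new bond. Throughout this class two molecules become one; the geometries, the harmonic frequencies and the energies all come from one level, B3LYP-D3(BJ)/def2-SVP in the gas phase; each reaction energy is the difference between the separate, relaxed molecules of the two sides: what the product side has, less what the reactant side has. This step's reaction energy: -69.9 kcal/mol in electronic energy, -65.6 kcal/mol with zero-point energy; the correction is +4.3 kcal/mol. The correction is a change in zero-point energy, the energy that every vibration keeps even at absolute zero: one molecule made from two has more vibrations than the two had together. Taking every class together, over 22,029 computed steps in which two molecules become one, none larger than 28 non-hydrogen atoms, the median of the corrections is +4.5 kcal/mol and four in five fall between +3.4 kcal/mol and +5.6 kcal/mol; so a step of no known class is estimated by its electronic reaction energy plus 4.5 kcal/mol, with 1.1 kcal/mol as the margin. That margin comes from the classes counted, most of them cycloadditions, and holds less often outside them. For the 137 steps counted in this class alone the correction has a median of +4.4 kcal/mol and spans +4.0 kcal/mol to +4.7 kcal/mol in four cases of five; this step lies inside that range. On a further step of the class the estimate of the reaction energy with zero-point energy is its electronic reaction energy plus 4.4 kcal/mol, give or take 0.4 kcal/mol (how far that range reaches from its median); a margin here is on the correction alone, not on the reaction energy's own accuracy. The coarser rule, worked on this step, gives -65.4 kcal/mol where the calculation has -65.6 kcal/mol: 0.2 kcal/mol apart, inside the coarser rule's margin of 1.1 kcal/mol. The class's rule, worked likewise: -69.9 kcal/mol plus 4.4 kcal/mol gives -65.5 kcal/mol, 0.1 kcal/mol from the computed -65.6 kcal/mol, inside the class's margin of 0.4 kcal/mol; on this step the class's rule is the closer of the two.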